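The forecaster's first thought on seeing `[H]/N=C1\C(=C)NNC1=O` and `[H]/N=C1\CC12NNC2=O` side by side was of a migration. I retell it before I look at anything else. The forecaster pictured the carbonyl carbon walking from one ring carbon to its neighbour, and it pictured the methylene carbon swinging in to close a small ring. The forecaster thought that all of this would happen in one transition state.

Let me fix the atoms for myself. I read them off `[H]/N=[C:1]1/[C:9](=O)NN[C:8]1=[CH2:2]>>[H]/N=[C:1]1\[CH2:2][C:8]12NN[C:9]2=O`. The reactant is a five-membered ring. C1 bears the imine nitrogen. C9 is the carbonyl carbon, joined to C1 and to a ring nitrogen. C8 sits next to C1 and bears the exocyclic methylene C2. In the product C8 is a spiro centre. It belongs to a three-membered ring with C1 and C2, and to a four-membered ring with C9 and the two nitrogens. So the bookkeeping is clear. C9-C1 breaks. C9-C8 forms. C1-C2 forms. C8-C2 drops to a single bond.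

Now the expectations. The forecaster reasoned that two small rings would be costly, and that the conjugation of imine, alkene and amide would be destroyed. The product should therefore lie high above the reactant, and the transition state should look like it. The forecaster judged the carbonyl carbon a poor migrator, and it expected severe pyramidalization at C1 and C8 before closure. A very high barrier was expected on those grounds. Both forming bonds should already be fairly short at the saddle point. The forecaster thought that C9-C8 would be the longer of the two, because the three-ring closure should profit from the developing charge pattern.

I go on to the computed geometry, bond by bond. I take the migrating carbon's new bond. The optimised saddle point has C9-C8 measuring 1.90 Å at the transition state. On that distance, the forecast of 1.90 Å for C9-C8 came out exactly right, which counts as a hit. I move to the ring closure at the methylene carbon and find C1-C2 measuring 2.24 Å. The forecast of 1.80 Å for C1-C2 came out 0.44 Å too short. The guess that C9-C8 would be the longer of the two forming bonds does not hold: it is the shorter. The old bond is next, and the same structure has C9-C1 measuring 2.26 Å.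

How far has each bond come? A convention is needed here: by bond order is meant the Wiberg bond order in the IAO basis, by charge the IAO charge, at B3LYP-D3(BJ)/def2-SVP. With that settled, C9-C1 has made 82% of its change in bond order at the transition state. For the acyl carbon's new bond, C9-C8 has made 47% of its change in bond order. For the closure, C1-C2 has made 31% of its change in bond order. I also want one figure for all three, and on average the three forming and breaking bonds stand at 53% of their change in bond order. As to where the saddle point lies on the path, the blind forecast that the transition state would be late does not hold: the transition state is central.

What remains is the height. I state the convention once: barriers are counted from the minimum at the reactant end of the path; unless something else is named they are given in electronic energy, in the gas phase, at ωB97M-V/def2-TZVP//B3LYP-D3(BJ)/def2-SVP. The other end of the path comes in at a reaction energy of 36.5 kcal/mol in electronic energy between the minima at the two ends of the path at ωB97M-V/def2-TZVP//B3LYP-D3(BJ)/def2-SVP in the gas phase. The climb itself comes out as a 98.1 kcal/mol barrier in electronic energy above the minimum at the reactant end of the path at ωB97M-V/def2-TZVP//B3LYP-D3(BJ)/def2-SVP in the gas phase. Against that number, the blind forecast of 62.0 kcal/mol for the barrier in electronic energy above the minimum at the reactant end of the path at ωB97M-V/def2-TZVP//B3LYP-D3(BJ)/def2-SVP in the gas phase came out 36.1 kcal/mol too low.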